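`[CH:6]#[N+:2][NH-:3].c1csc([CH:5]=[O:8])c1`

What exactly changes when this nitrile imine meets this thiophene aldehyde, and what margin do I keep on a number for such a step?

Start with the groups at the reacting atoms: a thiophene ring sits on the aldehyde carbon C5, which also bears one hydrogen and is double-bonded to O8, and the drawing reads `[CH:6]#[N+:2][NH-:3].c1csc([CH:5]=[O:8])c1>>c1csc([C@@H:5]2[NH:3][N:2]=[CH:6][O:8]2)c1`. The step drawn here, read from left to right, is a 1,3-dipolar cycloaddition of a nitrile imine to a carbonyl group.

The left side holds two molecules. The nitrile imine is a chain of three heavy atoms: C6 bears one hydrogen and a triple bond to N2, N2 carries the formal plus charge, and N3, singly bonded to N2, carries the formal minus charge and one hydrogen. The aldehyde is the second molecule, its carbonyl group joined to the thiophene carbon next to sulfur.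

The right side holds a single molecule with no formal charges, built on a five-membered ring of one oxygen, two nitrogens and two carbons. Two bonds form: C6-O8 and N3-C5. No link between two atoms is gone altogether. O8-C5 drops to a single bond, and C6-N2 stands as a double bond on the product side. C5 now bears the thiophene ring, one hydrogen, O8 and N3, and it is drawn as a stereocentre of one defined configuration.

Both levels are run on one set of geometries, from B3LYP-D3(BJ)/def2-SVP; electronic energies in the gas phase are used throughout; a reaction energy is the difference between the separate, relaxed molecules of the two sides. For this step the calculation gives a reaction energy of -40.5 kcal/mol at B3LYP/def2-SVP and of -45.0 kcal/mol at B3LYP-D3(BJ)/def2-SVP; the shift is -4.5 kcal/mol. Among the 67 steps counted for this class, the median shift is -6.0 kcal/mol and eight of ten fall between -8.0 kcal/mol and -4.3 kcal/mol; among those counted, this step lies inside that span. For a further step of this class, the class's rule gives its reaction energy at B3LYP-D3(BJ)/def2-SVP as the one at B3LYP/def2-SVP less 6.0 kcal/mol, usually to within 2.0 kcal/mol, as far as that span reaches from the median; that margin is on the change of level alone. This step by the rule: -40.5 kcal/mol less 6.0 kcal/mol comes to -46.5 kcal/mol, where B3LYP-D3(BJ)/def2-SVP gives -45.0 kcal/mol, a gap of 1.5 kcal/mol, inside the margin.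

How often such an estimate holds was counted on some computed cases of the class; for further cases it may hold less often.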